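The question: trace the reaction of `[CH2-]/[N+](C)=C\C(C)=O` with `C=C(C)OC` along its path, and state where the transition state lies, how high the barrier is and in what order the new bonds arise.

The answer starts at the reactant end, with the two molecules as drawn and every reacting atom labelled: `C/[N+:3]([CH2-:7])=[CH:9]/[C:4](C)=O.CO[C:8](C)=[CH2:2]>>CO[C@:8]1(C)[C@@H:9]([C:4](C)=O)[N:3](C)[CH2:7][CH2:2]1`. The step drawn here, read from left to right, is a 1,3-dipolar cycloaddition of an azomethine ylide to an alkene.

In the dipole, N3 bears the positive formal charge and C7 the negative one. N3 is bonded to C7, to a methyl group and, by a double bond, to C9. C9 carries one hydrogen and an acetyl group, whose carbonyl carbon is C4. In the alkene, C8 and C2 are joined by a double bond; C2 is a terminal methylene carbon, and C8 carries a methoxy group and a methyl group.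

Two carbon-carbon bonds must form between the partners: C9-C8 joins the carbon bearing the acetyl group to the carbon bearing the methoxy group, and C7-C2 joins the two methylene carbons. C8-C2 and N3-C9 each drop to a single bond. The product `CO[C@@]1(C)CCN(C)[C@@H]1C(C)=O` has a five-membered ring with one nitrogen atom, and the acetyl and methoxy groups stand on neighbouring ring carbons.

Here the level is B3LYP-D3(BJ)/def2-SVP in the gas phase, energies are told in electronic energy and a barrier is measured from the complex of the two partners, save where something else is named. By bond order is meant the Wiberg bond order in the IAO basis, by charge the IAO charge.

How far apart do C9 and C8 stand, and C7 and C2, near the reactant end of the path? 1% of the way along the stretch of the path in which the bonds change, the electronic energy at B3LYP-D3(BJ)/def2-SVP in the gas phase lies 4.5 kcal/mol above the complex of the two partners; C9-C8 measures 3.19 Å (bond order 0.03), C7-C2 measures 2.66 Å (0.08).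

Where does the transition state lie? The transition state is reached at 29% of the stretch of the path in which the bonds change.

How high is that point? The calculation gives a 9.6 kcal/mol barrier above the complex of the two partners, in electronic energy at B3LYP-D3(BJ)/def2-SVP in the gas phase. Beside it stands a 14.0 kcal/mol barrier above the complex of the two partners, in electronic energy at ωB97M-V/def2-TZVP//B3LYP-D3(BJ)/def2-SVP in the gas phase. The transition state is exo, with the acetyl carbonyl group s-cis to the reacting N3-C9 double bond. Endo and exo go by the alkene's methyl group here, and not by its ether group.

Which of the two new bonds has come further at the transition state? At the transition state, C7-C2 is further along than C9-C8.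

How far have the two forming bonds come in bond order at that point? The two forming bonds have made 30% of their change in bond order at the transition state, on average: by that measure (under 40% early, over 60% late) it is early; where it lies on the way, in per cent of the stretch, is another measure.

Do C9-C8 and C7-C2 change together or one after the other? Along the path C7-C2 changes before C9-C8. In figures, C7-C2 is half changed at 31% of the stretch of the path in which the bonds change, and C9-C8 is half changed at 70% of that stretch. The path runs in one stage.

The bond to look at next is C9-C8, with C7-C2 beside it. 74% of the way along the stretch of the path in which the bonds change, the electronic energy at B3LYP-D3(BJ)/def2-SVP in the gas phase lies 7.4 kcal/mol below the complex of the two partners; C9-C8 measures 2.24 Å (bond order 0.53), C7-C2 measures 1.57 Å (0.95). At 74% of that stretch the path is not yet at its end: the energy there lies 27.9 kcal/mol above the minimum at the product end of the path. The step has a reaction energy of -35.3 kcal/mol between the minima at the two ends of the path, in electronic energy at B3LYP-D3(BJ)/def2-SVP in the gas phase. This step's reaction energy is better taken from ωB97M-V/def2-TZVP, which on the same geometries gives -43.9 kcal/mol.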